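Which number is "the barrier" of this step, when several can be quoted for one saddle point?

Let us begin with the two molecules as drawn. In `O=[C:5]=[C:9](F)F`, C9 carries two fluorine atoms and C5 carries the oxygen. In `FC[C:8]#[CH:7]`, C7 bears a hydrogen and C8 bears the fluoromethyl group. The whole reaction reads `O=[C:5]=[C:9](F)F.FC[C:8]#[CH:7]>>O=[C:5]1[C:9](F)(F)[CH:7]=[C:8]1CF`.

As drawn, from left to right, this step is a [2+2] cycloaddition of a ketene with an alkyne to a cyclobutenone.

Two bonds form, C9-C7 and C5-C8. C9-C5 drops to a single bond, and C8-C7 is drawn triple on the left and double on the right. So three questions lie open. How high is the saddle point on the way to that product? What happens to its height when the kind of energy changes? And from which starting point is it counted?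

We need a convention before any energy. Unless something else is named, barriers are counted from the separated molecules and given in electronic energy, in the gas phase, at ωB97M-V/def2-TZVP//B3LYP-D3(BJ)/def2-SVP. On that footing, the calculation finds a barrier that comes to 9.3 kcal/mol above the separated molecules, in electronic energy at ωB97M-V/def2-TZVP//B3LYP-D3(BJ)/def2-SVP in the gas phase.

Now take the kinds of energy one at a time. Zero-point energy is the vibrational energy that a molecule keeps even at absolute zero. Including it yields a barrier that comes to 9.7 kcal/mol above the separated molecules, in electronic energy with zero-point energy at ωB97M-V/def2-TZVP//B3LYP-D3(BJ)/def2-SVP in the gas phase. Enthalpy comes next, with a barrier that comes to 9.3 kcal/mol above the separated molecules, in enthalpy at ωB97M-V/def2-TZVP//B3LYP-D3(BJ)/def2-SVP in the gas phase. The step to free energy brings a barrier that comes to 21.2 kcal/mol above the separated molecules, in free energy (harmonic, 1 atm) at ωB97M-V/def2-TZVP//B3LYP-D3(BJ)/def2-SVP in the gas phase. A separate treatment of the low modes brings a barrier that comes to 21.9 kcal/mol above the separated molecules, in free energy (low modes after Grimme, 1 atm) at ωB97M-V/def2-TZVP//B3LYP-D3(BJ)/def2-SVP in the gas phase. The standard state is the remaining choice, and here the calculation has a barrier that comes to 19.3 kcal/mol above the separated molecules, in free energy (harmonic, 1 M) at ωB97M-V/def2-TZVP//B3LYP-D3(BJ)/def2-SVP in the gas phase. Keeping that standard state and the low-mode treatment, we arrive at a barrier that comes to 20.0 kcal/mol above the separated molecules, in free energy (low modes after Grimme, 1 M) at ωB97M-V/def2-TZVP//B3LYP-D3(BJ)/def2-SVP in the gas phase.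

All of these start from the separated molecules. The two partners also form a complex, and the count can begin there instead. From that zero, the saddle point stands at a barrier that comes to 12.0 kcal/mol above the complex of the two partners, in electronic energy at ωB97M-V/def2-TZVP//B3LYP-D3(BJ)/def2-SVP in the gas phase. The same zero in free energy offers a barrier that comes to 15.6 kcal/mol above the complex of the two partners, in free energy (harmonic, 1 M) at ωB97M-V/def2-TZVP//B3LYP-D3(BJ)/def2-SVP in the gas phase. How far apart do the two zeros lie? Counted from the complex of the two partners the barrier in electronic energy at B3LYP-D3(BJ)/def2-SVP in the gas phase is 4.6 kcal/mol higher than counted from the separated molecules. Keep basis-set superposition in mind: with a double-zeta basis, partners that sit close use each other's basis functions, so the complex and the saddle point both come out a few kcal/mol too low relative to the separated molecules.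

Finally, where does the step lead? The path shows a -69.8 kcal/mol reaction energy between the minima at the two ends of the path, in electronic energy at B3LYP-D3(BJ)/def2-SVP in the gas phase. The path also shows a -71.3 kcal/mol reaction energy between the minima at the two ends of the path, in electronic energy at ωB97M-V/def2-TZVP//B3LYP-D3(BJ)/def2-SVP in the gas phase.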